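Let us begin with what the forecaster could see and what it could not. It had the drawn structures, the list of bonds that change, and the name of the method. It could not see a single energy, length or bond order. You have the same drawing in front of you: `C[C@@:4]1(c2ccc(C#N)cc2)[CH2:2][C:5](=O)[O:6]1>>C[C:4](c1ccc(C#N)cc1)=[CH2:2].O=[C:5]=[O:6]`. The step drawn here, read from left to right, is a loss of carbon dioxide from a beta-lactone ([2+2] cycloreversion to an alkene).

Read the left side with me. The reactant has a four-membered ring. C4 bears a methyl group and a benzene ring with a cyano group in the para position, and it is bonded to C2 and O6. C2 is a methylene carbon between C4 and C5, and C5 is the carbonyl carbon, bonded to O6. On the right you find an alkene, with C2 and C4 at its double bond, and carbon dioxide, which holds C5 and O6. So C2-C5 and C4-O6 break, while C2-C4 rises to a double bond and O6-C5 rises to a double bond.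

Which of the two breaking bonds should give way more readily? The forecaster reasoned that C4-O6 would be the weaker one, since a tertiary, benzylic C4 could carry the positive charge left by its cleavage. The para cyano group was expected to reduce that help slightly. The forecaster pictured a zwitterion-like transition state with C4-O6 stretched strongly and C2-C5 stretched to a lesser degree. It reasoned that C2-C5 would begin to break only once carboxylate character had developed. The forecaster judged that the transition state would be central, with the carbon-carbon bond still largely intact. And the barrier? The forecaster expected the four-membered ring and the benzylic position to lower it; it thought that the gas phase would offer no help to the separating charges and that the cyano group would take some donation away. From these points the forecaster reasoned toward a figure for the barrier.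

Now to the calculation, beginning with the geometry. Take the carbon-carbon bond. In the calculation you meet C2-C5 measuring 1.52 Å at the reactant end of the path, and then C2-C5 measuring 1.73 Å at the transition state. The forecast of 1.90 Å for C2-C5 was 0.17 Å too long.

What about the carbon-oxygen bond? The optimised path shows C4-O6 measuring 1.47 Å at the reactant end of the path, and then C4-O6 measuring 2.22 Å at the transition state. On this distance, the forecast of 2.10 Å for C4-O6 was 0.12 Å too short, which counts as a hit.

Lengths alone tell you only so much, so let us turn to bonding. For the next numbers, by bond order is meant the Wiberg bond order in the IAO basis, by charge the IAO charge, at B3LYP-D3(BJ)/def2-SVP. The computed structure carries a bond order of 0.62 for C2-C5 at the transition state and a bond order of 0.16 for C4-O6. On the other side of the ledger stand a bond order of 1.21 for C2-C4 and a bond order of 1.48 for O6-C5. How far has each breaking bond come? C2-C5 has covered 35% of the way to its product bond order, and C4-O6 has covered 82% of the way to its product bond order. On average the two breaking bonds stand at 58% of their change in bond order. As to the position along the path, the blind forecast that the transition state would be central holds: the transition state is central.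

That leaves the energies. For all of them, barriers are counted from the reactant at its lowest located minimum; unless something else is named they are given in electronic energy, in the gas phase, at ωB97M-V/def2-TZVP//B3LYP-D3(BJ)/def2-SVP. Between the two sides of the drawing the calculation places a -7.7 kcal/mol reaction energy in electronic energy between the separate, relaxed molecules of the two sides at ωB97M-V/def2-TZVP//B3LYP-D3(BJ)/def2-SVP in the gas phase. How high is the climb on the way there? The calculation gives a barrier in electronic energy above the reactant at its lowest located minimum at ωB97M-V/def2-TZVP//B3LYP-D3(BJ)/def2-SVP in the gas phase that comes to 39.2 kcal/mol. The blind forecast of 33.0 kcal/mol for the barrier in electronic energy above the reactant at its lowest located minimum at ωB97M-V/def2-TZVP//B3LYP-D3(BJ)/def2-SVP in the gas phase was 6.2 kcal/mol too low.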